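Which number do I quote when someone asks for the barrier of this step?

Start from the drawing, `C[N:1]=[N+:8]=[N-:9].Fc1cccc(C[C:7]#[CH:3])c1>>C[n:1]1[n:8][n:9][cH:3][c:7]1Cc1cccc(F)c1`: the bonds to be made are N1-C7 and N9-C3, and no bond has to break outright. N1-N8, N8-N9 and C7-C3 all stand in the product, inside a ring of the five atoms N1, N8, N9, C3 and C7. The step drawn here, read from left to right, is a 1,3-dipolar cycloaddition of an azide to an alkyne.

Between the two ends lies a saddle point. How high is it? And what happens to that height when we change the kind of energy, the level, or the surroundings?

We need a convention before any number. Barriers are counted from the complex of the two partners; unless something else is named they are given in electronic energy, in the gas phase, at ωB97M-V/def2-TZVP//B3LYP-D3(BJ)/def2-SVP. On that convention the calculation gives a barrier in electronic energy above the complex of the two partners at ωB97M-V/def2-TZVP//B3LYP-D3(BJ)/def2-SVP in the gas phase that comes to 23.8 kcal/mol.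

Now let us walk through the kinds of energy, starting from that bare electronic number. Zero-point energy brings us to a barrier in electronic energy with zero-point energy above the complex of the two partners at ωB97M-V/def2-TZVP//B3LYP-D3(BJ)/def2-SVP in the gas phase that comes to 23.9 kcal/mol. Enthalpy is the next kind, and here we find a barrier in enthalpy above the complex of the two partners at ωB97M-V/def2-TZVP//B3LYP-D3(BJ)/def2-SVP in the gas phase that comes to 22.8 kcal/mol. Free energy comes next, and the harmonic treatment gives a barrier in free energy (harmonic, 1 atm) above the complex of the two partners at ωB97M-V/def2-TZVP//B3LYP-D3(BJ)/def2-SVP in the gas phase that comes to 26.1 kcal/mol. Treating the low modes apart leads to a barrier in free energy (low modes after Grimme, 1 atm) above the complex of the two partners at ωB97M-V/def2-TZVP//B3LYP-D3(BJ)/def2-SVP in the gas phase that comes to 25.3 kcal/mol.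

The standard state of a dissolved species is the reference concentration at which its free energy is quoted. Quoted at that reference, the harmonic treatment gives a barrier in free energy (harmonic, 1 M) above the complex of the two partners at ωB97M-V/def2-TZVP//B3LYP-D3(BJ)/def2-SVP in the gas phase that comes to 26.1 kcal/mol. With the low modes treated apart, the same reference gives a barrier in free energy (low modes after Grimme, 1 M) above the complex of the two partners at ωB97M-V/def2-TZVP//B3LYP-D3(BJ)/def2-SVP in the gas phase that comes to 25.3 kcal/mol.

Next, hold the geometries fixed and change only the level. One set of structures, the saddle point and the minima on both sides as optimised at B3LYP-D3(BJ)/def2-SVP, gives a barrier in electronic energy above the complex of the two partners in the gas phase of 19.1 kcal/mol at B3LYP-D3(BJ)/def2-SVP, 17.9 kcal/mol at B3LYP-D3(BJ)/6-31G(d), 21.6 kcal/mol at B3LYP-D3(BJ)/def2-TZVP, 22.6 kcal/mol at ωB97X-D/def2-SVP and 23.8 kcal/mol at ωB97M-V/def2-TZVP. Take the changes one at a time, measured from the level of the geometries. To begin with, in electronic energy in the gas phase, the change from B3LYP-D3(BJ)/def2-SVP to B3LYP-D3(BJ)/6-31G(d)//B3LYP-D3(BJ)/def2-SVP lowers the barrier, counted from the complex of the two partners, by 1.2 kcal/mol. Next, in electronic energy in the gas phase, the change from B3LYP-D3(BJ)/def2-SVP to B3LYP-D3(BJ)/def2-TZVP//B3LYP-D3(BJ)/def2-SVP raises the barrier, counted from the complex of the two partners, by 2.5 kcal/mol. Then, in electronic energy in the gas phase, the change from B3LYP-D3(BJ)/def2-SVP to ωB97X-D/def2-SVP//B3LYP-D3(BJ)/def2-SVP raises the barrier, counted from the complex of the two partners, by 3.5 kcal/mol.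

Last come the surroundings: two solvents, each treated with two continuum models. At B3LYP-D3(BJ)/def2-SVP, in electronic energy, a conductor-like polarizable continuum model of acetonitrile in place of the gas phase moves the barrier, counted from the complex of the two partners, by 0.6 kcal/mol, which counts as about the same, while at B3LYP-D3(BJ)/def2-SVP, in electronic energy, the SMD (solvation model based on density) continuum model of acetonitrile in place of the gas phase moves the barrier, counted from the complex of the two partners, by 0.1 kcal/mol, which counts as about the same. For the second solvent, at B3LYP-D3(BJ)/def2-SVP, in electronic energy, a conductor-like polarizable continuum model of toluene in place of the gas phase moves the barrier, counted from the complex of the two partners, by 0.4 kcal/mol, which counts as about the same, while at B3LYP-D3(BJ)/def2-SVP, in electronic energy, the SMD (solvation model based on density) continuum model of toluene in place of the gas phase moves the barrier, counted from the complex of the two partners, by 0.3 kcal/mol, which counts as about the same.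

And where does the step lead? The path shows a reaction energy in electronic energy between the minima at the two ends of the path at B3LYP-D3(BJ)/def2-SVP in the gas phase that comes to -69.6 kcal/mol. It also shows a reaction energy in electronic energy between the minima at the two ends of the path at ωB97M-V/def2-TZVP//B3LYP-D3(BJ)/def2-SVP in the gas phase that comes to -70.9 kcal/mol.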